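`C[C:5](=[O:3])[C:7](c1cccnc1)=[C:10]=[O:2].CO[C:4]#[CH:6]>>CO[c:4]1[c:10](=[O:2])[c:7](-c2cccnc2)[c:5](C)[o:3][cH:6]1`

`CC[C:7](=[C:10]=[O:2])[C:5](C)=[O:3].CO[C:4]#[CH:6]>>CC[c:7]1[c:10](=[O:2])[c:4](OC)[cH:6][o:3][c:5]1C`

As drawn, from left to right, either reaction is a [4+2] cycloaddition of an alpha-oxoketene with an alkyne to a 4H-pyran-4-one.

Same in both members: the alkyne, a terminal one with the methoxy group on C4 and the hydrogen on C6. The other partner also has the same frame in both members: a ketene, with C10 double-bonded to O2 and to C7, and an acetyl group on C7. The carbonyl of that acetyl group is C5 and O3, and its methyl sits on C5.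

Two bonds form in both members: O3-C6 and C10-C4. No bond is drawn as breaking outright. Around the new ring, O3-C5 drops to a single bond, C7-C10 drops to a single bond, C5-C7 rises to a double bond, and C6-C4 goes from a triple to a double bond.

The one change is the group on C7: a 3-pyridyl ring in the 3-pyridyl member, an ethyl group in the ethyl member. C7 is an end of neither new bond. It stands next to C10, an end of C10-C4, and next to C5, which carries O3, an end of O3-C6.

Each product has a six-membered ring with one oxygen in it, a pyranone. Going round: O3, C6, C4, C10, C7, C5, back to O3. O2 ends up as the ketone oxygen on C10. C6 keeps its hydrogen, C4 its methoxy group, C5 its methyl and C7 the group that differs.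

The geometries come from B3LYP-D3(BJ)/def2-SVP for both levels; the numbers compared are electronic energies in the gas phase; the two barriers have the same kind of zero: the separated molecules; at 1.0 kcal/mol or less a gap counts as too close to call.

At B3LYP-D3(BJ)/def2-SVP the calculation gives 19.1 kcal/mol for the 3-pyridyl member and 20.6 kcal/mol for the ethyl member; between the two lies a gap of 1.5 kcal/mol, the 3-pyridyl member being the lower.

At B3LYP-D3(BJ)/def2-TZVP one finds a barrier of 22.6 kcal/mol for the 3-pyridyl member and of 24.6 kcal/mol for the ethyl member, a gap of 2.0 kcal/mol with the 3-pyridyl member as the lower.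

With the change of level the 3-pyridyl member's barrier moves by +3.5 kcal/mol and the ethyl member's by +4.0 kcal/mol; with its sign, as the ethyl member's barrier less the 3-pyridyl member's, the gap reads +1.5 kcal/mol and then +2.0 kcal/mol: a move of 0.5 kcal/mol.

Taking the counted pairs of the class together, 299 pairs of 216 reactions, 3.6 kcal/mol is the median size of a barrier's move and 0.3 kcal/mol that of a gap's; eight of ten gaps move by 0.6 kcal/mol or less; of the 196 pairs whose gap is called at B3LYP-D3(BJ)/def2-SVP, the order at B3LYP-D3(BJ)/def2-TZVP is the same in 179, the reverse in none and too close to call in 17; this pair is one of those counted.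

When a further pair of the class is taken up, what the gap is at B3LYP-D3(BJ)/def2-SVP serves as the estimate at B3LYP-D3(BJ)/def2-TZVP, and eight of ten stay within 0.6 kcal/mol of that; a barrier by itself moves by 3.6 kcal/mol in the median, at least twice as far as a gap (0.3 kcal/mol); none of these numbers says how accurate either level is.

For this pair the gap's move is 0.5 kcal/mol: within the 0.6 kcal/mol that covers eight cases of ten; and the order stands: the lower barrier is the 3-pyridyl member's at B3LYP-D3(BJ)/def2-SVP and at B3LYP-D3(BJ)/def2-TZVP.

How often such an estimate holds was counted on some computed cases of the class; for further cases it may hold less often.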